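I start with what hangs on the reacting atoms in `CC(C)/[CH:4]=[N+:8](/C)[CH2-:3].FC(F)[C:1]#[CH:6]>>CC(C)[C@H:4]1[N:8](C)[CH2:3][CH:6]=[C:1]1C(F)F`. In the left partner, C4 carries an isopropyl group and a hydrogen and is joined to N8 by a double bond. N8 carries a methyl group and the positive charge. C3 is a methylene end on the same nitrogen, and it carries the negative charge. In the right partner, C1 carries a difluoromethyl group, C6 carries a hydrogen, and a triple bond joins the two.

Two bonds form, C4-C1 and C3-C6. The drawing settles which end of the alkyne goes where: the carbon with the difluoromethyl group meets the carbon with the isopropyl group, and the carbon with the hydrogen meets the methylene end. C4-N8 drops to a single bond. C1-C6 is a triple bond on the left and a double bond on the right. The new ring has five members: N8, C3, C6, C1 and C4. The isopropyl and difluoromethyl groups end up on neighbouring ring carbons, the methyl group stays on N8, and C4 is drawn with a defined configuration.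

The step drawn here, read from left to right, is a 1,3-dipolar cycloaddition of an azomethine ylide to an alkyne.

The charges on N8 and C3 are gone on the right. The rest has to come from the calculation. Unless the sentence names something else, read every energy as electronic energy at B3LYP-D3(BJ)/def2-SVP in the gas phase and every barrier as measured from the complex of the two partners. How high is the barrier on this path? The calculation gives a barrier that comes to 1.6 kcal/mol above the complex of the two partners, in electronic energy at B3LYP-D3(BJ)/def2-SVP in the gas phase. Beside it stands a barrier that comes to 2.6 kcal/mol above the complex of the two partners, in electronic energy at ωB97M-V/def2-TZVP//B3LYP-D3(BJ)/def2-SVP in the gas phase.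

By bond order is meant the Wiberg bond order in the IAO basis. Where on the path does the transition state lie? 19% of the stretch of the path in which the bonds change lies before the transition state. Judged by how far the bond changes have come at the transition state, 14% on average (under 40% early, over 60% late), the transition state is early; the per cent of the stretch says where it lies on the way, which is another measure. The path has a single stage.

How long are C4-C1 and C3-C6 partway along, and what are their bond orders? Once 49% of the stretch of the path in which the bonds change lies behind, the electronic energy at B3LYP-D3(BJ)/def2-SVP in the gas phase has come to 7.9 kcal/mol below the complex of the two partners; C4-C1 measures 2.28 Å (bond order 0.47), C3-C6 measures 2.08 Å (0.60). And what do C4-C1 and C3-C6 measure further along? Once 100% of that stretch lies behind, the energy has come to -63.5 kcal/mol; C4-C1 measures 1.60 Å (bond order 0.94), C3-C6 measures 1.54 Å (0.99).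

At 100% of that stretch the path is not yet at its end: the energy there lies 16.8 kcal/mol above the minimum at the product end of the path. The path comes out with a reaction energy of -80.3 kcal/mol between the minima at the two ends of the path, in electronic energy at B3LYP-D3(BJ)/def2-SVP in the gas phase.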